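`CN(C)[C:7](=[CH2:3])[CH2:6][Se@:8](C)=[O:9]`

What changes in this selenoxide, bond by bond, and what does the step tell me about a further one of its class?

C3-O9 has to form and C6-Se8 has to break in the reaction as drawn: `CN(C)[C:7](=[CH2:3])[CH2:6][Se@:8](C)=[O:9]>>CN(C)[C:7]([CH2:3][O:9][Se:8]C)=[CH2:6]`. As drawn, from left to right, this step is a [2,3]-sigmatropic rearrangement of an allylic sulfoxide or selenoxide (the Mislow-Evans type).

Good question, so let us take the two sides in turn. On the left stands a neutral selenoxide: Se8 carries a methyl group, O9 by a double bond, and the methylene carbon C6. C6 is joined to C7, which bears a dimethylamino group and a double bond to the methylene end C3. On the right stands an open chain in which C3 is bonded to O9 and O9 to Se8, and Se8 has two single bonds, one to O9 and one to its methyl group. C3-C7 drops to a single bond, C7-C6 rises to a double bond, and Se8-O9 drops to a single bond. C6 is now the methylene end. Se8 is drawn as a stereocentre on the left and as none on the right.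

By reaction energy is meant the difference between the reactant and the product, each at its lowest located minimum; all energies are electronic energies in the gas phase; one set of geometries, optimised at B3LYP-D3(BJ)/def2-SVP, serves both levels. From M06-2X/def2-TZVP to ωB97M-V/def2-TZVP this step's reaction energy goes from -16.3 kcal/mol to -14.8 kcal/mol: a shift of +1.5 kcal/mol. In this class, with 139 steps counted, the shift has a median of +1.4 kcal/mol, eight of ten from 0.0 kcal/mol to +2.2 kcal/mol; among those counted, this step lies inside that span. As to a further step of the class, add 1.4 kcal/mol to its reaction energy at M06-2X/def2-TZVP to estimate the one at ωB97M-V/def2-TZVP, with a margin of 1.4 kcal/mol (how far the span above reaches from its median); what the margin covers is the shift's spread among the counted steps, not the error of either level. For this step the rule yields -16.3 kcal/mol plus 1.4 kcal/mol, that is -14.9 kcal/mol, against -14.8 kcal/mol at ωB97M-V/def2-TZVP; 0.1 kcal/mol apart, inside the margin.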